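Swap the methoxy group on an alkene for a 2-furyl group: what does that one change do to the barrier of its addition to a dipole? The methoxy case is drawn as `CC(C)/[CH:8]=[S+:4]/[O-:1].CO[C:9](C)=[CH2:5]>>CO[C@@:9]1(C)[C@@H:8](C(C)C)[S:4][O:1][CH2:5]1`. The 2-furyl case uses the same dipole, `CC(C)/[CH:8]=[S+:4]/[O-:1]`, with the alkene `[CH2:5]=[C:9](C)c1ccco1`. In both, C8-C9 and O1-C5 form, C8-S4 drops to a single bond, as does C9-C5, and the product ring holds five atoms: C9, C8, S4, O1 and C5. The group that varies stands on C9, an atom that takes on a new bond, and C9 keeps its methyl group as well. Three things are open. How far does the barrier move? What charge sits on C9, right beside the group? And do the two new bonds grow evenly in both members?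

Start with the energy. Unless the sentence names something else, read every energy as electronic energy at ωB97M-V/def2-TZVP on geometries from B3LYP-D3(BJ)/def2-SVP in the gas phase and every barrier as measured from the separated molecules. In the calculation, going from the methoxy member to the 2-furyl member lowers the barrier in electronic energy above the separated molecules at ωB97M-V/def2-TZVP//B3LYP-D3(BJ)/def2-SVP in the gas phase by 8.4 kcal/mol, from 29.1 kcal/mol to 20.7 kcal/mol.

Now the two transition states, side by side. By bond order is meant the Wiberg bond order in the IAO basis, by charge the IAO charge, at B3LYP-D3(BJ)/def2-SVP. As for the place on the path, the transition state is early in both members. Next come the progress of the new bonds and the charge on C8, the carbon that meets C9: the two members are about the same in the mean share of their change in bond order that the two forming bonds have made and the charge on C8, all at the transition state. C9 carries the group that was changed. What charge does it hold? The charge on C9 at the transition state of the 2-furyl member, -0.05 e, is more negative than that at the transition state of the methoxy member, 0.17 e. At the other end of the dipole sits O1, the atom that meets C5, and the charge on O1 at the transition state of the methoxy member, -0.69 e, is more negative than that at the transition state of the 2-furyl member, -0.66 e. How evenly do C8-C9 and O1-C5 change? The synchronicity at the transition state of the 2-furyl member, 0.82, is smaller than that at the transition state of the methoxy member, 0.98.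

Where does each step end? Both close the ring of the product, and the reaction energy in electronic energy between the separate, relaxed molecules of the two sides at ωB97M-V/def2-TZVP//B3LYP-D3(BJ)/def2-SVP in the gas phase for the 2-furyl member, -29.9 kcal/mol, is lower than that for the methoxy member, -26.5 kcal/mol. The pair also has barriers from the geometry method itself, and the barrier in electronic energy above the separated molecules at B3LYP-D3(BJ)/def2-SVP in the gas phase for the methoxy member, 16.4 kcal/mol, is higher than that for the 2-furyl member, 8.7 kcal/mol.

One atom remains: C5, the methylene end of the alkene, which takes the bond to O1. The charge on C5 at the transition state of the 2-furyl member, -0.15 e, is more positive than that at the transition state of the methoxy member, -0.24 e. Does the charge on C5 at the transition state go along with the barrier here?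

In this pair the lower barrier in electronic energy above the separated molecules at ωB97M-V/def2-TZVP//B3LYP-D3(BJ)/def2-SVP in the gas phase goes with the less negative charge on C5 at the transition state.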